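In the four-membered ring of `O=[C:1]1[CH:9]=[C:7](C(F)(F)F)[C@H:5]1c1ccncc1`, C1 carries the carbonyl oxygen, C5 carries a hydrogen and the pyridyl ring, and C7 carries the trifluoromethyl group. C9 bears a hydrogen and sits between C1 and C7, joined to C7 by the ring's double bond. C1 and C5 are bonded to each other, so the ring closes. The step as drawn is `O=[C:1]1[CH:9]=[C:7](C(F)(F)F)[C@H:5]1c1ccncc1>>O=[C:1]=[CH:9]/[C:7](C(F)(F)F)=[CH:5]\c1ccncc1`. The step drawn here, read from left to right, is an electrocyclic ring opening of a cyclobutenone to a vinylketene. One bond breaks, C1-C5, and the ring is gone with it. C1-C9 rises to a double bond, so C1 ends as the ketene carbon bound to oxygen. C7-C5 rises to a double bond, and C9-C7 drops to a single bond. The pyridyl ring thus ends on an open-chain double bond at C5, and the trifluoromethyl group stays on C7.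

The forecaster reasoned that the opening would be concerted, with one transition state and no intermediate. It expected a single stage along the path. The forecaster argued that the pyridyl ring on C5 would come into conjugation with the developing double bond and that this should stabilise the transition state. The trifluoromethyl group on C7 was thought to cancel part of that benefit. The forecaster concluded that the barrier should lie a little below that of a bare cyclobutenone. The new conjugation should be partly formed at the saddle point. The forecaster expected a central transition state between closed ring and open ketene.

Now the path, from the reactant end. The level is B3LYP-D3(BJ)/def2-SVP in the gas phase and the energies are given in electronic energy, unless something else is named; a barrier is counted from the minimum at the reactant end of the path. By bond order is meant the Wiberg bond order in the IAO basis. The bond to watch is C1-C5, the one bond that breaks. 51% into the stretch of the path in which the bonds change, the electronic energy at B3LYP-D3(BJ)/def2-SVP in the gas phase stands at 24.2 kcal/mol above the minimum at the reactant end of the path; C1-C5 is 2.12 Å long (bond order 0.41). Where does the transition state lie? The transition state comes at 53% of the stretch of the path in which the bonds change. The blind forecast that the transition state would be central holds: judged by how far the bond changes have come, the transition state is central. How high is the crest? The calculation gives a 24.2 kcal/mol barrier in electronic energy above the minimum at the reactant end of the path at B3LYP-D3(BJ)/def2-SVP in the gas phase. Beside it stands a 27.7 kcal/mol barrier in electronic energy above the minimum at the reactant end of the path at ωB97M-V/def2-TZVP//B3LYP-D3(BJ)/def2-SVP in the gas phase. On the height of the climb, the blind forecast of 28.0 kcal/mol for the barrier in electronic energy above the minimum at the reactant end of the path at B3LYP-D3(BJ)/def2-SVP in the gas phase lies 3.8 kcal/mol over the calculated value. The blind forecast that the path would run in one stage holds: the path has a single stage. The next point again concerns C1-C5. 95% into the stretch of the path in which the bonds change, the electronic energy at B3LYP-D3(BJ)/def2-SVP in the gas phase stands at 12.7 kcal/mol above the minimum at the reactant end of the path; C1-C5 is 2.52 Å long (bond order 0.11). At 95% of that stretch the path is not yet at its end: the energy there lies 20.9 kcal/mol above the minimum at the product end of the path. The step has a reaction energy of -8.2 kcal/mol in electronic energy between the minima at the two ends of the path at B3LYP-D3(BJ)/def2-SVP in the gas phase.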